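The question is how high the barrier of the step `C[S@@:7]([CH2:3][CH3:9])=[N:8]S(=O)(=O)c1ccoc1>>[CH2:9]=[CH2:3].C[S:7][NH:8]S(=O)(=O)c1ccoc1` lies and what its transition state looks like.

On seeing the structures, the forecaster thought that N8 would reach over to H9 on C9 while the bond from S7 to C3 would stretch and break. As drawn, from left to right, this step is a syn elimination of a sulfilimine over five centres, the nitrogen taking the beta hydrogen, giving an alkene and a sulfenamide. Read from the drawing, S7 carries a methyl group and an ethyl group and is doubly bonded to N8. The ethyl group is attached through C3, and C9 is its methyl end, which bears H9. N8 carries a sulfonyl group, and that group sits on a furan ring. On the right of the arrow, the former H9 stands on N8 and S7 is singly bonded to N8, while C9-C3 rises to a double bond. So H9-N8 forms, and H9-C9 and C3-S7 break.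

The forecaster reasoned that two effects should set the barrier. It argued that the sulfonyl group on N8 should pull electron density from the nitrogen and weaken it as an internal base. That should raise the cost of moving H9. Against that, the forecaster judged that the sulfur-carbon bond here should be weaker than in a sulfoxide and that nitrogen should be a stronger base than oxygen. It expected no extra help for the forming double bond from the plain methyl end at C9. From these effects the forecaster inferred a single figure for the barrier.

The forecaster reasoned that H9 should stand roughly midway between C9 and N8 at the transition state. It assumed that the transfer of H9 and the cleavage of C3-S7 would proceed in concert. It expected a reaction neither strongly downhill nor strongly uphill in electronic energy. The forecaster inferred lengths for H9-C9 and H9-N8 from this picture. It concluded that neither bond change would be far advanced or barely begun and that the transition state would be central.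

In the calculation, the path crosses a saddle point with a single imaginary frequency of 750i cm-1. The path runs in one stage. How high is that saddle point? Unless the sentence names something else, read every energy as electronic energy at ωB97M-V/def2-TZVP on geometries from B3LYP-D3(BJ)/def2-SVP in the gas phase and every barrier as measured from the minimum at the reactant end of the path. The calculation gives a barrier that comes to 34.3 kcal/mol in electronic energy above the minimum at the reactant end of the path at ωB97M-V/def2-TZVP//B3LYP-D3(BJ)/def2-SVP in the gas phase. The blind forecast of 28.0 kcal/mol for the barrier in electronic energy above the minimum at the reactant end of the path at ωB97M-V/def2-TZVP//B3LYP-D3(BJ)/def2-SVP in the gas phase was 6.3 kcal/mol too low. The step as a whole comes to a reaction energy of 1.4 kcal/mol in electronic energy between the minima at the two ends of the path at ωB97M-V/def2-TZVP//B3LYP-D3(BJ)/def2-SVP in the gas phase.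

What does the hydrogen do on the way over? It starts on C9, with an H9-C9 distance of 1.10 Å at the reactant end of the path, and the saddle point has an H9-C9 distance of 1.28 Å at the transition state. The forecast of 1.34 Å for H9-C9 was 0.06 Å too long, which counts as a hit. On the nitrogen side, the path ends with an H9-N8 distance of 1.03 Å at the product end of the path, and the saddle point has an H9-N8 distance of 1.43 Å at the transition state. The forecast of 1.32 Å for H9-N8 was 0.11 Å too short. The third bond, C3-S7, goes from a C3-S7 distance of 1.83 Å at the reactant end of the path to a C3-S7 distance of 2.41 Å at the transition state. The four atoms of the reacting edge show an angle H9-C9-C3-S7 of 5° at the transition state.

Which bonds carry the motion across the saddle point? H9-N8 makes up 57% of the stretching of the three forming and breaking bonds in the imaginary mode, H9-C9 makes up 41% of the stretching of the three forming and breaking bonds in the imaginary mode and C3-S7 makes up 2% of the stretching of the three forming and breaking bonds in the imaginary mode.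

The electronic picture comes next. The charges are IAO charges and the bond orders are of Wiberg's kind, in the IAO basis, at B3LYP-D3(BJ)/def2-SVP. The saddle point has an H9-N8 bond order of 0.35 at the transition state and an H9-C9 bond order of 0.54. The bond order of C3-S7 at the transition state, 0.45, is smaller than that of H9-C9, 0.54. The bond between the two carbons, C9-C3, stands at a C9-C3 bond order of 1.37 at the transition state. The sulfur S7 carries a charge of 0.88 e on S7 at the reactant end of the path and then a charge of 0.53 e on S7 at the transition state. The nitrogen N8 carries a charge of -0.99 e on N8 at the reactant end of the path and then a charge of -0.84 e on N8 at the transition state.

How far have the bonds come at the saddle point? Along the path H9-C9 and H9-N8 change together. H9-N8 has covered 40% of the way to its product bond order at the transition state, H9-C9 has covered 43% of the way to its product bond order and C3-S7 has covered 52% of the way to its product bond order. The three forming and breaking bonds have made 45% of their change in bond order on average, and the calculation assigns a synchronicity of 0.92 at the transition state. The blind forecast that the transition state would be central holds: this is a central transition state.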